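I start at the metal, with what sits on it. `[Rh+2:4]<-1<-2<-3<-4([O:5]C(C)=[O:6])(<-[n:1]5c6c(C(CC(C)(C6)C)=O)c(-c6ccc(Cl)cc6)cc5-c5cccc[cH:3]5)<-[c]5([c-]4(C)[c]1(C)[c]2([c]35C)C)C>>[Rh+2:4]<-1<-2<-3<-4<-5(<-[O:5]=C([OH:6])C)([c:3]6c(cccc6)-c6cc(c7C(=O)CC(C)(C)Cc7[n:1]65)-c5ccc(cc5)Cl)<-[c]5(C)[c-]1(C)[c]2([c]4([c]53C)C)C` At the start Rh4 holds pentamethylcyclopentadienyl and acetate. N1 of the pyridine ring sits on Rh4 as well. An aryl ring hangs on the carbon beside N1, and C3 is its ortho carbon, with H3 on it. O5 is the acetate oxygen on the metal, and O6 is its partner on the same carbon, pointing away. At the start C3 is within reach of Rh4, a contact that is not drawn. By the drawing, Rh4-C3 and H3-O6 form, and C3-H3 breaks. The step is a carbon-hydrogen cleavage at rhodium in which a bound carboxylate takes the hydrogen. The whole carries one positive charge, with no counterion. The origin of the coordinates and energies is OrbMol v2, which is a neural network potential.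

The forecaster saw the drawing, the kind of step and a note on the starting form, and no number. It took the metal for a cationic centre, and O6 for an internal base already in place. With C3 already touching Rh4, it reasoned that much of the cost of bringing the carbon in and turning the aryl ring was paid at the start, leaving mainly the transfer of H3 around a six-membered path, helped by the metal acidifying the carbon-hydrogen bond. It judged the barrier modest. It let the methylene near N1, which crowded the metal as the chelate formed, cancel against the ketone and chloroaryl groups, which weakened nitrogen donation and sharpened the metal. For the end it set a strong metal-aryl bond against the cost of trading a bound anion for a bound neutral acid on O5, and judged the step only mildly downhill. It pictured a fairly central saddle point with the metal-carbon bond nearly formed.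

I follow C3 to the metal first. Rh4-C3 passes from 2.58 Å through 2.21 Å at the saddle point to 2.03 Å. For Rh4-C3 in the transition state the guess, 2.21 Å, equals what was computed. I turn to H3 next. C3-H3 is 1.09 Å in the first minimum and 1.33 Å in the transition state. The forecast of 1.34 Å for C3-H3 at the saddle ended up 0.01 Å too long. I watch where H3 lands. H3-O6 goes from 1.32 Å at the saddle to 0.98 Å in the second minimum. The angle C3-H3-O6 measures 166° in the transition structure. I check the acetate oxygen on the metal. In the first minimum Rh4-O5 is 2.05 Å, at the transition state 2.11 Å, in the second minimum 2.18 Å. At the end Rh4, N1 and C3 sit in one five-membered ring, with two carbons completing it. At the saddle point the angle N1-Rh4-C3 is 77°, in the second minimum 79°. At the saddle point the angle O5-Rh4-C3 comes to 101°.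

I move on to the energies. OrbMol v2 aims to copy ωB97M-V/def2-TZVPD; a small network trained at that level on similar steps corrected the electronic energies. Electronic energies contain no zero-point energy, and a hydrogen moves in this step. Values are gas-phase electronic energy, measured from the starting minimum. I get a 7.3 kcal/mol barrier and 14.6 kcal/mol for the reverse step. The barrier comes from one starting conformer. The barrier starts from the form with one free carboxylate arm, not from the chelate. On the barrier the forecaster named 13.0 kcal/mol, which is 5.7 kcal/mol too high. The end lies 7.3 kcal/mol below the start. The guess for end minus start, -4.0 kcal/mol, was 3.3 kcal/mol too high.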